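The ring of reacting atoms at the saddle point of `c1ccc(-[c:2]2o[cH:9][cH:8][cH:1]2)cc1.C/[CH:3]=[CH:5]\C=O>>C[C@H:3]1[C@H:9]2O[C@:2](c3ccccc3)([CH:1]=[CH:8]2)[C@H:5]1C=O` has six members: C2, C1, C8 and C9 of the oxygen-containing ring of the left-hand molecule, and C3 and C5 of the open-chain one. The step drawn here, read from left to right, is a Diels-Alder reaction.

The phenyl group stands on C2, the ring oxygen of the left-hand molecule links C2 and C9, C3 carries the methyl group and C5 carries the formyl group. Two bonds form, C2-C5 and C9-C3. C5-C3, C2-C1 and C8-C9 each drop to a single bond, and C1-C8 rises to a double bond. In the product the oxygen bridges C2 and C9 across a six-membered ring of carbon atoms, which holds the double bond C1-C8. The saddle point is exo, and s-cis at the carbonyl group on C5.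

The saddle point and the minima on both sides were optimised at B3LYP-D3(BJ)/def2-SVP in the gas phase, and every other level here is a single point on those geometries. How high is the barrier of this step? How far does that number differ from one level to the next? What follows is electronic energy at B3LYP-D3(BJ)/def2-SVP in the gas phase, with each barrier counted from the separated molecules, wherever nothing else is named.

Take the shifts in turn. Changing the basis set alone, with B3LYP-D3(BJ)/def2-SVP as the reference, B3LYP-D3(BJ)/6-31G(d)//B3LYP-D3(BJ)/def2-SVP gives a barrier, counted from the separated molecules, that is 1.1 kcal/mol lower, in electronic energy in the gas phase. On that same basis set with a second functional, with B3LYP-D3(BJ)/def2-SVP as the reference, M06-2X/6-31G(d)//B3LYP-D3(BJ)/def2-SVP gives a barrier, counted from the separated molecules, that is 2.0 kcal/mol higher, in electronic energy in the gas phase. With the basis set of the geometries and a third functional, with B3LYP-D3(BJ)/def2-SVP as the reference, PBE0-D3(BJ)/def2-SVP//B3LYP-D3(BJ)/def2-SVP gives a barrier, counted from the separated molecules, that is 2.6 kcal/mol lower, in electronic energy in the gas phase.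

Now the barriers themselves, in the same order. The level at which the structures were found assigns this saddle point a 14.1 kcal/mol barrier at B3LYP-D3(BJ)/def2-SVP in the gas phase, in electronic energy, above the separated molecules. The first of the single points, with the basis set changed alone, leaves the step with a 13.0 kcal/mol barrier at B3LYP-D3(BJ)/6-31G(d)//B3LYP-D3(BJ)/def2-SVP in the gas phase, in electronic energy, above the separated molecules. The second single point assigns it a 16.1 kcal/mol barrier at M06-2X/6-31G(d)//B3LYP-D3(BJ)/def2-SVP in the gas phase, in electronic energy, above the separated molecules. The third assigns it an 11.5 kcal/mol barrier at PBE0-D3(BJ)/def2-SVP//B3LYP-D3(BJ)/def2-SVP in the gas phase, in electronic energy, above the separated molecules.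

What of the two ends of the step, the drawn reactants and the drawn product? The level of the geometries has a -2.1 kcal/mol reaction energy at B3LYP-D3(BJ)/def2-SVP in the gas phase, in electronic energy, between the separate, relaxed molecules of the two sides. The first single point has a -4.0 kcal/mol reaction energy at B3LYP-D3(BJ)/6-31G(d)//B3LYP-D3(BJ)/def2-SVP in the gas phase, in electronic energy, between the separate, relaxed molecules of the two sides. The second comes to a -10.0 kcal/mol reaction energy at M06-2X/6-31G(d)//B3LYP-D3(BJ)/def2-SVP in the gas phase, in electronic energy, between the separate, relaxed molecules of the two sides. The third comes to a -11.0 kcal/mol reaction energy at PBE0-D3(BJ)/def2-SVP//B3LYP-D3(BJ)/def2-SVP in the gas phase, in electronic energy, between the separate, relaxed molecules of the two sides.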